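`C[c:2]1[n:9][n:1][n:7](-c2cc(F)cc(F)c2)[n:8]1`

The question is which bonds of this tetrazole change in the step drawn and what barrier the step has. A methyl group sits on C2, and a difluorophenyl group sits on N7, with its two fluorines meta to the carbon that bears N7. The reaction as drawn is `C[c:2]1[n:9][n:1][n:7](-c2cc(F)cc(F)c2)[n:8]1>>C[C:2]#[N+:8][N-:7]c1cc(F)cc(F)c1.[N:9]#[N:1]`. The step drawn here, read from left to right, is a loss of dinitrogen from a 2-substituted tetrazole to a nitrile imine. The reactant holds one five-membered ring of C2, N9, N1, N7 and N8: one carbon and four nitrogens. N8 stands between C2 and N7, and N1 stands between N9 and N7. The bonds C2-N9 and N7-N1 break, which opens the ring and releases N1 and N9 as a separate molecule of dinitrogen, its two atoms joined by a triple bond. The other product is an open chain of C2, N8 and N7. In it C2 bears the methyl group and a triple bond to N8, N8 carries a formal positive charge, and N7 carries a formal negative charge beside the difluorophenyl group. The geometries come from B3LYP-D3(BJ)/def2-SVP; the barriers, electronic energies in the gas phase, count from the reactant at its lowest located minimum. This step's barrier reads 37.5 kcal/mol at B3LYP/def2-SVP and 37.6 kcal/mol at B3LYP-D3(BJ)/def2-SVP, a move by +0.1 kcal/mol. The median move among 274 steps of its class computed alike is -0.1 kcal/mol; eight of ten of those steps lie between -0.5 kcal/mol and +0.3 kcal/mol: this step lies inside that span. The class's median move is small, -0.1 kcal/mol, so it is the allowance that counts; take what B3LYP/def2-SVP gives for the barrier of a next step computed alike, add the class's median, and the result estimates the B3LYP-D3(BJ)/def2-SVP barrier within an allowance of 0.4 kcal/mol: no fewer than eight of ten counted steps lay within the allowance. This step's own barriers, 37.5 kcal/mol at B3LYP/def2-SVP and 37.6 kcal/mol at B3LYP-D3(BJ)/def2-SVP, differ by 0.1 kcal/mol; the class's median added gives a sum of 37.4 kcal/mol, 0.2 kcal/mol away: within the allowance; here the barrier at B3LYP/def2-SVP taken as it is lies nearer than the sum. This step belongs to the 274 steps counted.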